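Two carbons flank the nitrogen of this imine, and the reaction as drawn starts from what sits on them: `C/[CH:5]=[N:1]/[CH:8](C)C>>C[C-:5]=[N+:1]=[C:8](C)C.[H][H]`. In this step, as in every member of its class, a hydrogen-hydrogen bond forms, two carbon-hydrogen bonds break and a carbon-nitrogen single bond becomes a double bond; the members are steps that start from one molecule, all from two public data sets and recomputed here. The class takes in which changing bonds share an atom and leaves out all else in a structure; in size the members go up to 7 non-hydrogen atoms. On one side of N1, C5 carries a methyl group and the hydrogen H5, and a double bond joins it to N1. On the other side, C8 carries two methyl groups and the hydrogen H8, and a single bond joins it to N1, which places an isopropyl group on the nitrogen. N1 itself carries no hydrogen. The starting material is one neutral, open-chain molecule with nitrogen as its one heteroatom. The two hydrogens that react sit on the two carbons bonded to N1. In this step C5-H5 breaks, C8-H8 breaks, and H5-H8 forms, giving a hydrogen molecule as the small product. The C8-N1 bond rises to a double bond. The other product is an open chain with two double bonds meeting at N1, which now bears a formal positive charge. C5 now bears a formal negative charge and keeps a methyl group as its one substituent, while C8 has two methyl groups and the new double bond.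
Barriers from the minimum at the reactant end of the path, in electronic energy, in the gas phase, on geometries optimised at B3LYP-D3(BJ)/def2-SVP. This step's barrier reads 77.3 kcal/mol at M06-2X/def2-TZVP and 77.4 kcal/mol at ωB97M-V/def2-TZVP, a move by +0.1 kcal/mol. For that change the class's median is +0.1 kcal/mol over 49 steps computed alike; eight of ten lie between -0.5 kcal/mol and +0.5 kcal/mol; this step lies inside that span. A small median move, +0.1 kcal/mol: the allowance is what to mind; the barrier at ωB97M-V/def2-TZVP of a next step computed alike is estimated by its barrier at M06-2X/def2-TZVP with the class's median added, give or take 0.6 kcal/mol: of the steps counted, eight of ten or more bear that out. Taken as it is, this step's barrier at M06-2X/def2-TZVP misses the one at ωB97M-V/def2-TZVP by 0.1 kcal/mol; the class's median added gives a sum of 77.4 kcal/mol, 0.0 kcal/mol away: within the allowance. The 49 steps counted include this step.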